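The bonds to make in `O=[N+]([O-])c1ccc([C:4]#[N+:8][CH2-:2])cc1.N#C[C:7]#[C:5]C#N>>N#C[C:7]1=[C:5](C#N)[CH2:2][N:8]=[C:4]1c1ccc([N+](=O)[O-])cc1` are two: C4-C7 closes at one end of a three-atom chain and C2-C5 at the other, and nothing has to be broken outright. The first molecule is that short, charged chain. C4 is triply bonded to N8, N8 carries the formal plus charge, and N8 is singly bonded to C2, a methylene end with the formal minus charge. C4 carries a phenyl ring with a nitro group para to C4, and C2 has only its two hydrogens. The second molecule is an alkyne with nothing but cyano groups on it: C7 and C5 are triply bonded, and each carries one cyano group. The two ends of the chain differ, one with an aryl group and one with hydrogens, while the alkyne is the same at both ends, so only one product can be drawn. That product has a new five-membered ring with one nitrogen in it. In the ring, C7-C5 drops to a double bond, and the triple bond at N8 has become a carbon-nitrogen double bond. C2 is now a neutral methylene between N8 and C5, and the formal charges are gone.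

Of this reaction's class 30 reactions are computed by us and summarised on a card (the numbers of one class's reactions, counted together); each is, as drawn, a 1,3-dipolar cycloaddition of a nitrile ylide to an alkyne; these reactions all pair a nitrile ylide with a disubstituted alkyne. The level is ωB97M-V/def2-TZVP//B3LYP-D3(BJ)/def2-SVP in the gas phase, the energies are electronic, and a barrier counts from the complex of the two partners. Half of the card's barriers lie under 13.1 kcal/mol, half over it; the middle eight tenths reach from 10.8 kcal/mol to 16.2 kcal/mol. Tried on its own members, each left out in turn, the median of the others misses the calculated barrier by 1.7 kcal/mol on the mean; 70% of these estimates lie within two kcal/mol. The card's estimate for this reaction, made without it, comes to 13.2 kcal/mol. The barrier that the calculation finds for this reaction is 2.4 kcal/mol. Held against the range that eight in ten of the card's barriers fill, this barrier lies under its lower end. The estimate missed by 10.8 kcal/mol, too high; that is larger than the card's mean error of 1.7 kcal/mol. At the saddle point, C4-C7: between 2.33 Å and 2.51 Å in eight of ten of the card's reactions, 2.45 Å by the card's estimate, 2.48 Å in the calculation; C2-C5: between 2.42 Å and 2.63 Å in eight of ten of the card's reactions, 2.49 Å by the card's estimate, 2.54 Å in the calculation. Of the two forming bonds, estimate and calculation have the same one as the longer: C2-C5.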